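Trust nothing yet; read the drawing. At the reactant end of the path lie two separate molecules, with no bond between them. The step as drawn is `Clc1ccccc1[C:6]#[N+:9][O-:8].CS[C:3]#[C:2]C>>CS[c:3]1[o:8][n:9][c:6](-c2ccccc2Cl)[c:2]1C`. As drawn, from left to right, this step is a 1,3-dipolar cycloaddition of a nitrile oxide to an alkyne.

Check the atoms one by one. In `Clc1ccccc1[C:6]#[N+:9][O-:8]`, C6 carries a benzene ring, and the ring carbon next to the point of attachment holds the chlorine. C6 is triply bonded to N9. N9 carries the formal positive charge and is singly bonded to O8, which carries the formal negative charge. In `CS[C:3]#[C:2]C`, C2 and C3 are joined by a triple bond; C2 holds a methyl group and C3 holds the sulfur of a methylthio group.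

Now the right-hand side, `CS[c:3]1[o:8][n:9][c:6](-c2ccccc2Cl)[c:2]1C`. There the atoms C3, O8, N9, C6 and C2 make up a ring of five. C6, N9 and O8 are a chain of three atoms, and C2 and C3 are the two ends of the triple bond, so each end of the chain finds a partner. Two bonds form, C6-C2 and O8-C3. The chlorine-bearing ring stays on C6, the methyl group on C2 and the sulfur on C3.

A drawing names neither a height nor a sequence, and numbers need their terms. Unless something else is named, an energy here is an electronic energy at B3LYP-D3(BJ)/def2-SVP in the gas phase and a barrier is counted from the complex of the two partners. The bond orders are of Wiberg's kind, in the IAO basis and the charges are IAO charges.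

Where on the path does the transition state lie? The transition state is reached at 19% of the stretch of the path in which the bonds change. How far apart are C6 and C2 there, and O8 and C3? At 19% of the stretch of the path in which the bonds change, the electronic energy at B3LYP-D3(BJ)/def2-SVP in the gas phase is 20.2 kcal/mol above the complex of the two partners, with C6-C2 at 2.19 Å (bond order 0.27), O8-C3 at 2.53 Å (0.15).

How high is the barrier? The calculation gives a barrier of 20.2 kcal/mol at B3LYP-D3(BJ)/def2-SVP in the gas phase, in electronic energy, above the complex of the two partners. Beside it stands a barrier of 23.1 kcal/mol at ωB97M-V/def2-TZVP//B3LYP-D3(BJ)/def2-SVP in the gas phase, in electronic energy, above the complex of the two partners.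

Is this transition state early or late? Early or late is judged here by the bond orders: on average the two forming bonds have come 18% of their way at the transition state (early under 40%, late over 60%), which makes it early; the place on the way, in per cent of the stretch, is a second measure.

The sequence at C6 and O8 still needs checking. The path runs in one stage. Do C6-C2 and O8-C3 change together, or one after the other? Along the path C6-C2 changes before O8-C3. By which place on the stretch has each of them passed the middle of its change? C6-C2 has made half of its change by 37% of the stretch of the path in which the bonds change, and O8-C3 has made half of its change by 63% of that stretch.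

Now test the far reach of the stretch: how close have C6 and C2 come, and O8 and C3? At 98% of the stretch of the path in which the bonds change, the electronic energy at B3LYP-D3(BJ)/def2-SVP in the gas phase is 56.5 kcal/mol below the complex of the two partners, with C6-C2 at 1.46 Å (bond order 1.16), O8-C3 at 1.47 Å (1.01). The path goes on beyond the point at 98% of that stretch: the energy there is still 11.6 kcal/mol above the minimum at the product end of the path. The step carries a -68.1 kcal/mol reaction energy at B3LYP-D3(BJ)/def2-SVP in the gas phase, in electronic energy, between the minima at the two ends of the path.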